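`C[C:4]#[N+:5][O-:6].CN(C)C(=O)[C:3]#[N:8]`

Two bonds have to be made, C4-N8 and O6-C3, in `C[C:4]#[N+:5][O-:6].CN(C)C(=O)[C:3]#[N:8]>>CN(C)C(=O)[c:3]1[o:6][n:5][c:4](C)[n:8]1`. Nothing is drawn as breaking. C4-N5 of the nitrile oxide and N8-C3 of the nitrile are drawn as triple bonds, and each stands as a ring bond in the product. That product is a five-membered ring of C3, O6, N5, C4 and N8, with a methyl group on C4 and the dimethylamide carbonyl on C3.

As drawn, from left to right, this step is a 1,3-dipolar cycloaddition of a nitrile oxide to a nitrile.

What has to be known before anyone quotes a barrier for this step? Which energy is meant, which method gives it, and which medium surrounds the molecules? Each of these is open, and each has to be settled with a number.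

To fix the terms before any figure: energies are given in electronic energy at ωB97M-V/def2-TZVP//B3LYP-D3(BJ)/def2-SVP in the gas phase, unless something else is named, and a barrier is counted from the separated molecules. On that footing the step faces a barrier in electronic energy above the separated molecules at ωB97M-V/def2-TZVP//B3LYP-D3(BJ)/def2-SVP in the gas phase that comes to 11.2 kcal/mol.

What does zero-point vibration change in that figure? The calculation reports a barrier in electronic energy with zero-point energy above the separated molecules at ωB97M-V/def2-TZVP//B3LYP-D3(BJ)/def2-SVP in the gas phase that comes to 11.9 kcal/mol.

The enthalpy of activation is the heat that must be taken up, at constant pressure, to bring the separated molecules to the saddle point. For this quantity the step has a barrier in enthalpy above the separated molecules at ωB97M-V/def2-TZVP//B3LYP-D3(BJ)/def2-SVP in the gas phase that comes to 11.4 kcal/mol.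

Free energy comes next, and the harmonic treatment is the place to begin: the same saddle point stands at a barrier in free energy (harmonic, 1 atm) above the separated molecules at ωB97M-V/def2-TZVP//B3LYP-D3(BJ)/def2-SVP in the gas phase that comes to 23.1 kcal/mol. Does the handling of the low modes matter? Their treatment after Grimme leads to a barrier in free energy (low modes after Grimme, 1 atm) above the separated molecules at ωB97M-V/def2-TZVP//B3LYP-D3(BJ)/def2-SVP in the gas phase that comes to 23.9 kcal/mol.

And the standard state, is that a free choice too? The harmonic treatment then yields a barrier in free energy (harmonic, 1 M) above the separated molecules at ωB97M-V/def2-TZVP//B3LYP-D3(BJ)/def2-SVP in the gas phase that comes to 21.2 kcal/mol. The treatment after Grimme yields a barrier in free energy (low modes after Grimme, 1 M) above the separated molecules at ωB97M-V/def2-TZVP//B3LYP-D3(BJ)/def2-SVP in the gas phase that comes to 22.0 kcal/mol.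

A sceptic still has to ask what happens when only the method is exchanged and the structures stay untouched. With the saddle point and the minima on both sides kept as optimised at B3LYP-D3(BJ)/def2-SVP, the barrier in electronic energy above the separated molecules in the gas phase comes to 8.0 kcal/mol at B3LYP-D3(BJ)/def2-SVP, 14.4 kcal/mol at M06-2X/def2-TZVP, 9.6 kcal/mol at PBE0-D3(BJ)/def2-TZVP and 11.2 kcal/mol at ωB97M-V/def2-TZVP.

How far does each stand from the method that made the geometries? Going from B3LYP-D3(BJ)/def2-SVP to M06-2X/def2-TZVP//B3LYP-D3(BJ)/def2-SVP, in electronic energy in the gas phase, raises the barrier, counted from the separated molecules, by 6.4 kcal/mol. Beside that, going from B3LYP-D3(BJ)/def2-SVP to PBE0-D3(BJ)/def2-TZVP//B3LYP-D3(BJ)/def2-SVP, in electronic energy in the gas phase, raises the barrier, counted from the separated molecules, by 1.6 kcal/mol.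

The medium is the last open question: what does a continuum around the molecules do? For the one solvent, going from the gas phase to a conductor-like polarizable continuum model of acetonitrile at B3LYP-D3(BJ)/def2-SVP, in electronic energy, raises the barrier, counted from the separated molecules, by 3.6 kcal/mol. A second model of it tells us that going from the gas phase to the SMD (solvation model based on density) continuum model of acetonitrile at B3LYP-D3(BJ)/def2-SVP, in electronic energy, raises the barrier, counted from the separated molecules, by 2.9 kcal/mol. For the other solvent, going from the gas phase to a conductor-like polarizable continuum model of toluene at B3LYP-D3(BJ)/def2-SVP, in electronic energy, raises the barrier, counted from the separated molecules, by 1.9 kcal/mol. Its second model tells us that going from the gas phase to the SMD (solvation model based on density) continuum model of toluene at B3LYP-D3(BJ)/def2-SVP, in electronic energy, raises the barrier, counted from the separated molecules, by 1.7 kcal/mol.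

Where does the step lead?

The ring closes with a -48.6 kcal/mol reaction energy in electronic energy between the minima at the two ends of the path at ωB97M-V/def2-TZVP//B3LYP-D3(BJ)/def2-SVP in the gas phase.

The same path shows a -41.5 kcal/mol reaction energy in electronic energy between the minima at the two ends of the path at B3LYP-D3(BJ)/def2-SVP in the gas phase.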